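Question: for the cycloaddition `C[C:8]#[N+:1][O-:9].COC(=O)[C:7](CO)=[CH2:4]>>COC(=O)[C@@:7]1(CO)[O:9][N:1]=[C:8](C)[CH2:4]1`, follow the reaction along its computed path and state where the transition state lies, how high the barrier is, and in which order the two new bonds change.

Answer. At the reactant end two separate molecules face each other. One is `C[C:8]#[N+:1][O-:9]`, a chain of three reacting atoms in which C8 carries a methyl group and is drawn with a triple bond to N1, while N1 bears a formal positive charge and O9 a formal negative one. The other is `COC(=O)[C:7](CO)=[CH2:4]`, an alkene whose C4 is an unsubstituted methylene end and whose C7 carries both the methyl ester group and the hydroxymethyl group. The product `COC(=O)[C@@:7]1(CO)[O:9][N:1]=[C:8](C)[CH2:4]1` holds a ring of five atoms, made of O9, N1, C8, C4 and C7. Comparing the drawings gives the list of changes. C8-C4 forms and O9-C7 forms. C8-N1 drops to a double bond, and C4-C7 drops to a single bond. C7 ends with four different neighbours and is drawn as a stereocentre in the product. At the transition state the reacting atoms form a ring of five atoms, with the ester carbonyl group s-cis to the reacting C4-C7 double bond.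

What remains open is this. How long are the two new contacts at the start of the stretch in which the bonds change, and what is the energy there? Where on that stretch does the transition state come, and how high is it? Do C8-C4 and O9-C7 change as a pair or in sequence? How complete are both bonds at the product end?

Two conventions are needed for the walk. For the energies, unless something else is named, an energy here is an electronic energy at B3LYP-D3(BJ)/def2-SVP in the gas phase, and a barrier is counted from the complex of the two partners. For the bonds, by bond order is meant the Wiberg bond order in the IAO basis, by charge the IAO charge.

Start with the two gaps across which the ring has to close, the carbon-carbon gap at the methylene end and the oxygen-carbon gap at the substituted carbon. In the calculation, at 3% of the stretch of the path in which the bonds change the electronic energy at B3LYP-D3(BJ)/def2-SVP in the gas phase is 11.9 kcal/mol above the complex of the two partners, with C8-C4 at 2.50 Å (bond order 0.07), O9-C7 at 2.66 Å (0.04).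

The next thing to look for is the top of the profile. On its position, the transition state comes at 27% of the stretch of the path in which the bonds change, and judged by how far the bond changes have come, the transition state is early. The top of the path's own profile is a 16.5 kcal/mol barrier in electronic energy above the complex of the two partners at B3LYP-D3(BJ)/def2-SVP in the gas phase. A single-point energy on the same geometries yields an 18.6 kcal/mol barrier in electronic energy above the complex of the two partners at ωB97M-V/def2-TZVP//B3LYP-D3(BJ)/def2-SVP in the gas phase.

Now the sequence of the two new bonds. The marker for each bond is the place on the stretch where its change is midway. For the carbon-carbon bond, C8-C4 reaches half of its change at 38% of the stretch of the path in which the bonds change. For the oxygen-carbon bond, O9-C7 reaches half of its change at 60% of that stretch. As for the sequence, along the path C8-C4 changes before O9-C7. Is there a resting place between the two events? The computed profile answers that the path runs in one stage.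

Last, look at the closed ring at the product end, again at the same two bonds and at the energy. There, at 99% of the stretch of the path in which the bonds change the electronic energy at B3LYP-D3(BJ)/def2-SVP in the gas phase is 26.0 kcal/mol below the complex of the two partners, with C8-C4 at 1.52 Å (bond order 0.98), O9-C7 at 1.61 Å (0.81).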